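Two new bonds have to be made in `[CH:6]#[N+:2][S-:3].c1cc([C:7]2=[CH:8]CCC2)co1>>c1cc([C@@:7]23CCC[C@@H:8]2[S:3][N:2]=[CH:6]3)co1`: C6-C7 and S3-C8. C7-C8 drops to a single bond, and C6-N2 is drawn triple on the left and double on the right. No atom leaves either partner. In `[CH:6]#[N+:2][S-:3]` the chain runs C6, N2, S3, with one hydrogen on C6, the formal plus charge on N2 and the formal minus charge on S3. In `[CH:8]1=[C:7](c2ccoc2)CCC1` the double bond joins C7, which bears the furan ring, to C8, which bears one hydrogen. The two ends of the chain take the two alkene carbons: C6 goes to C7 and S3 goes to C8, while N2 stays between C6 and S3. C7 ends up with four carbon neighbours. The product `C1=NS[C@H]2CCC[C@@]12c1ccoc1` has two fused five-membered rings, with the furan ring on one of the junction carbons.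

The step drawn here, read from left to right, is a 1,3-dipolar cycloaddition of a nitrile sulfide to an alkene.

Anyone planning around this step wants a barrier, and asking for one raises practical questions. Where does the count start? Does the number stay put when the same structures are scored at other levels? How much energy comes out at the end?

To keep the count straight, the level is ωB97M-V/def2-TZVP//B3LYP-D3(BJ)/def2-SVP in the gas phase and the energies are given in electronic energy, unless something else is named; a barrier is counted from the separated molecules. The calculation finds an 8.5 kcal/mol barrier in electronic energy above the separated molecules at ωB97M-V/def2-TZVP//B3LYP-D3(BJ)/def2-SVP in the gas phase for this step.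

The two partners can also settle into a complex at the reactant end of the path, and that minimum is a starting point of its own. The same saddle point carries a 14.7 kcal/mol barrier in electronic energy above the complex of the two partners at ωB97M-V/def2-TZVP//B3LYP-D3(BJ)/def2-SVP in the gas phase.

How far apart do the two zeros lie at the level used to optimise the structures? There, counted from the complex of the two partners the barrier in electronic energy at B3LYP-D3(BJ)/def2-SVP in the gas phase is 7.8 kcal/mol higher than counted from the separated molecules. Keep basis-set superposition in mind: with a double-zeta basis, partners that sit close use each other's basis functions, so the complex and the saddle point both come out a few kcal/mol too low relative to the separated molecules.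

Now keep the structures as they are and change only the way their energies are scored. Side by side, the barrier in electronic energy above the separated molecules in the gas phase, always with the saddle point and the minima on both sides as optimised at B3LYP-D3(BJ)/def2-SVP, comes to 4.2 kcal/mol at B3LYP-D3(BJ)/def2-SVP, 4.1 kcal/mol at B3LYP-D3(BJ)/6-31G(d), 6.8 kcal/mol at B3LYP-D3(BJ)/def2-TZVP and 8.5 kcal/mol at ωB97M-V/def2-TZVP. Take the swaps one at a time. For the first, set against B3LYP-D3(BJ)/def2-SVP, B3LYP-D3(BJ)/6-31G(d)//B3LYP-D3(BJ)/def2-SVP moves the barrier, counted from the separated molecules, by 0.1 kcal/mol, which counts as about the same, both in electronic energy in the gas phase. For the second, set against B3LYP-D3(BJ)/def2-SVP, B3LYP-D3(BJ)/def2-TZVP//B3LYP-D3(BJ)/def2-SVP raises the barrier, counted from the separated molecules, by 2.6 kcal/mol, both in electronic energy in the gas phase.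

Where does the step lead once both new bonds are in place? The path ends with a reaction energy of -35.8 kcal/mol in electronic energy between the minima at the two ends of the path at B3LYP-D3(BJ)/def2-SVP in the gas phase. The step delivers a reaction energy of -45.5 kcal/mol in electronic energy between the minima at the two ends of the path at ωB97M-V/def2-TZVP//B3LYP-D3(BJ)/def2-SVP in the gas phase.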